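What the forecaster could see were the structures and the bonds that change; what it could not see was any number of the calculation. The step as drawn is `N1(N=C(C[C@H]1c1cccc(F)[c:4]1[O-:8])c1cccnc1)C(c1ccc(-c2ncccc2)s1)=O.c1c([CH2:3][Br:6])ccc(c1)F>>Fc1ccc(cc1)[CH2:3][O:8][c:4]1c(cccc1[C@H]1N(N=C(C1)c1cccnc1)C(=O)c1ccc(s1)-c1ncccc1)F.[Br-:6]`. The drawing shows an SN2 attack on an alkyl halide by an aryloxide. In the substrate O8 carries the negative charge and is bonded to the ring carbon C4. In the fluorobenzyl bromide C3 is a methylene carbon bearing Br6. Between the reactants and the products O8-C3 forms and C3-Br6 breaks.

The forecaster pictured O8 attacking C3 from the side opposite to Br6. It reasoned that the aromatic ring of the fluorobenzyl group should help spread the charge at C3 and should lower the barrier. It judged that the para fluorine would have only a small effect. The forecaster argued that delocalisation of the oxide charge into its ring and the ortho fluorine would make O8 a weaker nucleophile than a simple alkoxide. The ring at the other ortho position was expected to hinder approach somewhat. The forecaster thought that some contacts between the two partners would have to loosen at the transition state. It concluded that these factors together would fix one value for the barrier. The forecaster reasoned that an exothermic step with a stabilised nucleophile would place the transition state slightly early to central. It expected C3-Br6 to stretch from its normal length and O8-C3 to remain long.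

The energies and structures were obtained with the neural network potential OrbMol v2. Gas-phase electronic energy is meant, measured from the complex of the two partners, except where stated. For the step as drawn, the computation returns a 13.3 kcal/mol barrier. The blind guess of 11.0 kcal/mol for the barrier lies 2.3 kcal/mol under the calculated value. The path began from a single starting conformer.

The charges and the Wiberg bond orders come from GFN2-xTB. The saddle point shows O8-C3 with a bond order of 0.28 at the transition state and C3-Br6 with a bond order of 0.50. Next to them stands C4-O8 with a bond order of 1.32. The substrate has given up charge at the saddle point, and the fluorobenzyl bromide has taken up charge at the transition state.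

Now the lengths. For the breaking bond, the calculation returns a C3-Br6 length of 1.97 Å at the start of the path and C3-Br6 at 2.45 Å in the transition structure. The guess of 2.33 Å for C3-Br6 is 0.12 Å shorter than the calculated value. For the forming bond, the optimised structures have O8-C3 at 1.44 Å at the path's product end and O8-C3 at 2.07 Å at the transition state. The guess of 2.02 Å for O8-C3 is 0.05 Å shorter than the calculated value. The potential approximates ωB97M-V in def2-TZVPD.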